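Question: which bonds change in this step, and how is its barrier corrected, with what margin for a further step of its class?

As drawn, `C=[C:3]1[CH-:9][CH2:4][N@@H+:7]1C>>C=[C:3]([CH:9]=[CH2:4])[NH:7]C` has a methyl group and a hydrogen on N7, a methylene group doubly bonded to C3, one hydrogen on C9 and two on C4. The bonds that change in this step: a carbon-nitrogen bond breaks and a carbon-carbon single bond becomes a double bond; the members of its class, steps that start from one molecule, drawn from a public data set and recomputed here, share this pattern. In the steps of one class the same bonds change and the same ones share an atom; the members have at most 10 non-hydrogen atoms.

The reactant is a single molecule built on a four-membered ring of C3, C9, C4 and N7. It is neutral overall and carries two formal charges: plus on N7, which has four bonds, and minus on C9. These two atoms share no bond; C3 and C4 each link them. C3 bears no hydrogen, and its double bond to the methylene group lies outside the ring. C4 is the atom shared by the two bonds whose change the drawing shows. N7-C4 breaks and the ring opens. C9-C4 rises to a double bond. The product `[CH2:4]=[CH:9][C:3](=C)[NH:7]C` is an open chain with no formal charges. New in it is the double bond C9-C4, with C4 now a terminal methylene end. Beside the double bond at C3 it completes a diene, and N7, now neutral, is an amine nitrogen on C3 of that diene.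

B3LYP-D3(BJ)/def2-SVP for energies, geometries and harmonic frequencies alike, an ideal gas at 298.15 K and 1 atm; in this class one molecule passes through the saddle point, and barriers count from the minimum at the reactant end of the path. From electronic to Gibbs free energy a barrier adds three changes: zero-point energy, thermal enthalpy, and entropy times minus the temperature. This step's barrier goes from 8.6 kcal/mol in electronic energy to 7.7 kcal/mol in free energy: by -0.9 kcal/mol. The class is counted over 74 steps: their median correction is -1.0 kcal/mol, and four in five of them fall between -1.6 kcal/mol and -0.5 kcal/mol; the step told here lies inside that range. For a further step of the class: its electronic barrier less 1.0 kcal/mol, margin 0.6 kcal/mol: enough in at least four of five counted steps. Checked on this step itself: 7.6 kcal/mol from the rule, 7.7 kcal/mol from the calculation, a distance of 0.1 kcal/mol, inside the margin.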